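Which groups sit at the reacting atoms can be read from the drawing: `C[C:9](=[CH2:8])[CH-:2][N+:4](c1ccc(C#N)cc1)=[CH2:1]>>C[C:9]1=[CH:2][N:4](c2ccc(C#N)cc2)[CH2:1][CH2:8]1`. The step drawn here, read from left to right, is a 1,5-electrocyclisation of a C-vinyl azomethine ylide. In the reactant, N4 bears a phenyl ring with a cyano group in the para position and carries the formal positive charge. N4 is double-bonded to C1, a methylene end with no substituent beyond its two hydrogens. The other carbon on N4, C2, bears one hydrogen and the formal negative charge. C2 is joined by a single bond to C9, which bears a methyl group and is double-bonded to C8, a second methylene end. The five atoms C1, N4, C2, C9 and C8 form an open chain with a methylene end at each terminus. C1-C8 forms and closes a five-membered ring of N4 and four carbons. N4-C1 drops to a single bond, C9-C8 drops to a single bond, and C2-C9 rises to a double bond. The product is neutral, with C1 and C8 now ring methylene carbons joined to each other and N4 an uncharged ring nitrogen. Counted from the reactant at its lowest located minimum: electronic energies, gas phase, geometries from B3LYP-D3(BJ)/def2-SVP throughout. This step's barrier reads 7.4 kcal/mol at B3LYP-D3(BJ)/def2-SVP and 7.8 kcal/mol at ωB97M-V/def2-TZVP, a move by +0.4 kcal/mol. Over 102 steps of the class, computed alike, that change has a median of -1.5 kcal/mol; its middle eight tenths run from -1.9 kcal/mol to -0.5 kcal/mol: this step lies over the upper end of that span. A next step of this class computed alike: its barrier at B3LYP-D3(BJ)/def2-SVP plus the class's median, give or take 1.0 kcal/mol, is what to expect at ωB97M-V/def2-TZVP: it held in eight of ten or more of these steps. Taken as it is, this step's barrier at B3LYP-D3(BJ)/def2-SVP misses the one at ωB97M-V/def2-TZVP by 0.4 kcal/mol; the sum with the median, 5.9 kcal/mol, is 1.9 kcal/mol off, outside the allowance; on this step the median added makes the miss larger, not smaller. This step is not among the 102 steps counted.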